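In `[CH-:5]=[NH2+:9]` the carbon C5 carries one hydrogen and a formal negative charge, and its only heavy neighbour is N9, which bears two hydrogens and the formal positive charge. In `CC[C:8](C)([OH:4])[NH2:1]` the carbon C8 holds four different groups: a methyl group, an ethyl group, the hydroxyl oxygen O4 and the amino nitrogen N1, to which H1 is attached. The products are `[CH2:5]([OH:4])[NH2:9]` and `[H]/[N:1]=[C:8](/C)CC`. Reading the two sides against each other, C5-H1 and C5-O4 form, while H1-N1 and O4-C8 break, C5-N9 drops to a single bond, and C8-N1 rises to a double bond. Both new bonds go to the same carbon, and the reacting atoms C5, H1, N1, C8 and O4 form a ring of five atoms at the transition state. How long are the four bonds in that ring, and which of the two new bonds to C5 has come further?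

The RGD1 data set gives the saddle point and the energies: electronic energies at B3LYP-D3/TZVP in the gas phase, each side as the set optimised it, each molecule on its own. Ours, on the set's geometries, are the bond orders (Wiberg, IAO basis) and the IAO charges, at B3LYP-D3(BJ)/def2-SVP. The set assigned the saddle point to this reaction with a trained classifier, and it reports no path followed from it at a DFT level.

The optimised saddle point has lengths of 1.33 Å for C5-H1 and 2.16 Å for C5-O4 and 1.35 Å for H1-N1 and 1.72 Å for O4-C8 at the transition state. On the two bonds to C5: C5-H1 is further along than C5-O4 at the transition state. In shares of the change, C5-H1 has made 56% of its change in bond order at the transition state, and C5-O4 has made 30% of its change in bond order. For the two breaking bonds, H1-N1 has made 56% of its change in bond order, and O4-C8 has made 35% of its change in bond order. Where does that place the saddle point between the two sides? Over the whole ring, on average the four forming and breaking bonds stand at 44% of their change in bond order, and this is a central transition state. The evenness of the four changes is expressed by a synchronicity of 0.82 at the transition state.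

How high is the climb? The calculation finds a 17.1 kcal/mol barrier above the separate reactants. Setting the two sides against each other yields a reaction energy of -38.5 kcal/mol. For the way back, the computed figure is a reverse barrier of 55.7 kcal/mol above the separate products.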